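The forecaster could see the structures, which bonds change, the level and the medium. It could see no energy, no length and no bond order from the calculation.

The step as drawn is `c1cncc([C:4](COC/[CH:8]=[CH:5]/[CH:1]=[CH2:2])=[CH2:6])c1>>c1cncc([C@:4]23COC[C@H:8]2[CH:5]=[CH:1][CH2:2][CH2:6]3)c1`.

A pyridine ring sits on C4, and C4 carries a double bond to C6, a terminal methylene. From C4 a tether of carbon, oxygen and carbon runs to C8. C8 opens a chain of four carbons, C8, C5, C1 and C2, with double bonds at C5-C8 and C2-C1. Two new bonds must form, C2-C6 and C8-C4. C1-C5 rises to a double bond. C2-C1 drops to a single bond, C5-C8 drops to a single bond, and C6-C4 drops to a single bond. In the product a six-membered carbon ring is fused to a five-membered ring that holds the oxygen, and the pyridine ring stands on a carbon shared by both.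

As drawn, from left to right, this step is an intramolecular Diels-Alder reaction.

The forecaster reasoned that the two new bonds should be quite unequal. It thought that C2 and C6 were unsubstituted ends with nothing in the way of their approach. The forecaster pictured C4 as the busier carbon, with the pyridine ring and the tether on it. It argued that the pyridine ring could delocalize whatever radical or cationic character appeared at C4. The forecaster expected C2-C6 to be the short bond and C8-C4 the long one. It reasoned that the tether would keep C8-C4 from drifting further.

For the barrier, the forecaster judged the alkene to be merely styrene-like and the diene to carry only an alkyl-type substituent. It assumed a thermal step with no strong electronic activation. The forecaster thought that the tether would help by preorganizing the diene. It reasoned that the count from the most stable extended reactant would still include the cost of folding into the reactive shape. That count should also include the cost of twisting the pyridine ring out of conjugation. The forecaster expected a central transition state.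

How high is the climb from the reactant to the saddle point? Energies are given in electronic energy at ωB97M-V/def2-TZVP//B3LYP-D3(BJ)/def2-SVP in the gas phase, unless something else is named, and a barrier is counted from the reactant at its lowest located minimum. The calculation gives a 26.3 kcal/mol barrier in electronic energy above the reactant at its lowest located minimum at ωB97M-V/def2-TZVP//B3LYP-D3(BJ)/def2-SVP in the gas phase. The blind forecast of 24.0 kcal/mol for the barrier in electronic energy above the reactant at its lowest located minimum at ωB97M-V/def2-TZVP//B3LYP-D3(BJ)/def2-SVP in the gas phase was 2.3 kcal/mol too low. The step as a whole comes with a -37.5 kcal/mol reaction energy in electronic energy between the separate, relaxed molecules of the two sides at ωB97M-V/def2-TZVP//B3LYP-D3(BJ)/def2-SVP in the gas phase. The path has a single stage.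

Now the geometry at the saddle point. Its shape is cis: the two rings meet at a reacting carbon-carbon bond, and the two atoms on its carbons that lie in neither ring are on the same side of that bond. The optimised structure has C2-C6 at 2.12 Å at the transition state. The forecast of 2.15 Å for C2-C6 was 0.03 Å too long, which counts as a hit. The other new bond in that structure stands as C8-C4 at 2.43 Å. The forecast of 2.55 Å for C8-C4 was 0.12 Å too long, which counts as a hit. For scale, the finished ring has C2-C6 at 1.53 Å at the product end of the path and C8-C4 at 1.57 Å.

The bonding itself comes next, and the charges are IAO charges and the bond orders are of Wiberg's kind, in the IAO basis, at B3LYP-D3(BJ)/def2-SVP. The two forming bonds show a bond order of 0.45 for C2-C6 at the transition state and a bond order of 0.24 for C8-C4. Along the diene chain the same structure carries a bond order of 1.37 for C1-C5, a bond order of 1.46 for C2-C1 and a bond order of 1.53 for C5-C8. On the pyridine side the same structure carries a bond order of 1.44 for C6-C4.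

Measured against the two ends of the path, C2-C6 has made 44% of its change in bond order, and C8-C4 has made 25% of its change in bond order. At the transition state, C8-C4 is less advanced than C2-C6. On average the two forming bonds stand at 35% of their change in bond order at the transition state. The blind forecast that the transition state would be central does not hold: the transition state is early.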